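At the reactant end of the path no bond has started to change, and the azide and the alkene are still two separate molecules. The reaction as drawn is `Cc1ccc([N:7]=[N+:1]=[N-:9])cc1.COC[CH:4]=[CH2:2]>>COC[C@H:4]1[N:7](c2ccc(C)cc2)[N:1]=[N:9][CH2:2]1`. The step drawn here, read from left to right, is a 1,3-dipolar cycloaddition of an azide to an alkene.

The azide is an aryl azide: a chain of three nitrogen atoms, N7, N1 and N9, is bonded to a benzene ring through N7. N1 is the middle nitrogen and has a formal positive charge; N9 is the terminal nitrogen and has a formal negative charge. The benzene ring carries a methyl group para to N7. The alkene is allyl methyl ether, and its double bond is C4-C2. C2 is the methylene end, with two hydrogens and no other group. C4 carries one hydrogen and a methoxymethyl group, whose methylene carbon stands between C4 and the ether oxygen. Of the four atoms joined by the new bonds, N7 bears the aryl ring and C4 bears the methoxymethyl group, while N9 bears no group and C2 bears only hydrogen.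

Two bonds form in this step. N7-C4 forms between the aryl-bearing nitrogen and the substituted alkene carbon, and N9-C2 forms between the terminal nitrogen and the methylene end. C4-C2 drops to a single bond, and N7-N1 drops to a single bond. N1-N9 is drawn as a double bond on both sides of the arrow. No atom is lost: every atom of the two reactants appears in the product. At the saddle point the reacting atoms form a ring of five atoms.

The product has a five-membered ring of three nitrogens and two carbons, running C4, N7, N1, N9, C2 and back to C4. Its one double bond is N1-N9. N7 has three single bonds, to the benzene ring, to N1 and to C4. The formal charges drawn on N1 and N9 in the azide are absent from the product. C4 is a stereocentre as drawn, bearing hydrogen, the methoxymethyl group, N7 and C2. The methyl group on the benzene ring and the ether oxygen keep their drawn bonds.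

A bond's progress is the share made of its change in Wiberg bond order from end to end of the path; the energies, electronic, in the gas phase, at B3LYP-D3(BJ)/def2-SVP, count from the complex of the two partners. 17.9 kcal/mol is the barrier, -22.4 kcal/mol the reaction energy. The saddle point in numbers: N7-C4 2.19 Å (bond order 0.31) and N9-C2 2.09 Å (bond order 0.39). At the saddle point the two forming bonds have come 36% of their way on the mean; its class, 434 steps computed alike, has a median of 35%, with eight of ten from 26% to 39%: this step lies inside that span. Of these steps the half with a reaction energy of -21.0 kcal/mol or under has its saddle points at a median of 34%, the other half at 37%: in this class the bonds have come less far at the saddle points of the more downhill steps; this step is of the more downhill half. Three classes computed alike, in the order of their median reaction energies, each with that median and with the median of how far the bonds have come at its saddle points: a 1,3-dipolar cycloaddition of an azomethine imine to an alkene, 120 steps: -37.5 kcal/mol, 31%; this step's class, 434 steps: -21.0 kcal/mol, 35%; a [1,7]-sigmatropic hydrogen shift, 67 steps: -3.7 kcal/mol, 49%.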